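A: Here is the step as drawn: `O=c1[nH]c(nc2[nH]cc(Cc3ccc(C(=O)N[C@H]4[CH:8]CCCC4)cc3)c12)N.O(C([CH:3]=[CH2:9])=O)C>>C(N[C@H]1[C@H:8](CCCC1)[CH2:9][CH:3]C(OC)=O)(=O)c1ccc(Cc2c3c([nH]c(nc3[nH]c2)N)=O)cc1`. C8-C9 is the new bond, and C9-C3 falls to a single bond. No bond breaks.

B: What sits on those atoms?

A: C8 is the ring carbon of the substrate that carries the odd electron, and its ring neighbour bears the amide nitrogen. C9 is the methylene end of the methyl acrylate. C3 bears the ester group, and in the product C3 is the radical carbon. The rest of the substrate, the benzamide and the fused heterocycle with its amino group, holds no bond that changes as drawn.

B: Name the class.

A: The step is an attack of a carbon radical on an alkene bearing an acceptor group.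

B: Then the open questions. How long is C8-C9 in the transition state, and how far has C9-C3 stretched there?

A: The computation gives C8-C9 at 2.34 Å in the transition state, beside C9-C3 of length 1.35 Å in the transition structure.

B: And the drawn structures on either side of that picture?

A: The optimised structures have C9-C3 of length 1.32 Å at the reactant end, then a C9-C3 distance of 1.48 Å at the product end of the path and a C8-C9 distance of 1.54 Å at the product end.

B: How high is the barrier?

A: First the terms: barriers start from the two partners' complex, as gas-phase electronic energy. Both geometries and energies were obtained with a neural network potential, OrbMol v2. This step has a barrier that comes to 3.5 kcal/mol. The start is one located arrangement of the partners, in one conformer, which need not be the lowest.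

B: And where does the step finish?

A: For the whole step there is a reaction energy that comes to -29.5 kcal/mol between the minima at either end. The potential was fitted to ωB97M-V with def2-TZVPD.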